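`CC(=O)c1ccc(/[C:5](=[CH:3]/[CH:8]=[CH2:4])[CH:1]=[CH2:2])cc1>>CC(=O)c1ccc([C:5]2=[CH:1][CH2:2][CH2:4][CH:8]=[CH:3]2)cc1`

`FC(F)(F)O/[C:5](=[CH:3]/[CH:8]=[CH2:4])[CH:1]=[CH2:2]>>FC(F)(F)O[C:5]1=[CH:1][CH2:2][CH2:4][CH:8]=[CH:3]1`

The two reactions shown share their class: either one, taken from left to right as drawn, is a 6 pi electrocyclic ring closure.

In both reactions the same six labelled carbon atoms carry the change: C2, C1, C5, C3, C8 and C4 stand in this sequence along an open chain on the left-hand side. In the 4-acetylphenyl member and in the trifluoromethoxy member alike, that chain holds three double bonds, C1-C2, C3-C5 and C4-C8, and its two ends are the methylene carbons C2 and C4. The right-hand side of each reaction is a six-membered ring of these atoms with two double bonds in it. The new bond on the right-hand side is C4-C2, which forms between the two chain ends and closes the ring. C5-C1 rises to a double bond, and so does C8-C3. C1-C2, C3-C5 and C4-C8 each drop to a single bond.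

The one group changed from one member to the other stands on C5. In the 4-acetylphenyl member it is a benzene ring bonded to C5 through one ring carbon, with an acetyl group at the opposite ring position. In the trifluoromethoxy member it is an oxygen atom bonded to C5 and to a carbon bearing three fluorine atoms. On both sides the group sits on C5, itself an atom whose bonds change, next to C1 and C3. C5 takes no part in C4-C2: C1 stands between C5 and C2, and C3 and C8 stand between C5 and C4.

At neither level is a structure relaxed again: reactants and products stand as optimised at B3LYP-D3(BJ)/def2-SVP; either member's reaction energy is a difference between the reactant and the product, each at its lowest located minimum: right-hand side less left-hand side; lower means further towards the negative; at 1.0 kcal/mol or less apart, two reaction energies are too close to call; the four reaction energies are electronic energies, computed for the gas phase.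

For the reaction energy at B3LYP-D3(BJ)/def2-SVP the calculation returns -18.8 kcal/mol for the 4-acetylphenyl member and -17.2 kcal/mol for the trifluoromethoxy member, so that the 4-acetylphenyl member lies 1.6 kcal/mol lower.

The 4-acetylphenyl member's reaction energy at B3LYP-D3(BJ)/def2-TZVP amounts to -15.6 kcal/mol, the trifluoromethoxy member's to -14.3 kcal/mol; the difference comes to 1.3 kcal/mol, and the lower value belongs to the 4-acetylphenyl member.

The difference, the trifluoromethoxy member's reaction energy less the 4-acetylphenyl member's, is itself a reaction energy: that of a formal exchange, the trifluoromethoxy member's reaction run forwards and the 4-acetylphenyl member's run backwards.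

The shifts from B3LYP-D3(BJ)/def2-SVP to B3LYP-D3(BJ)/def2-TZVP are +3.2 kcal/mol (the 4-acetylphenyl member) and +2.9 kcal/mol (the trifluoromethoxy member); the difference reads +1.6 kcal/mol at B3LYP-D3(BJ)/def2-SVP and +1.3 kcal/mol at B3LYP-D3(BJ)/def2-TZVP and so changes by 0.3 kcal/mol.

The count for this class covers 146 pairs built from 97 reactions: the median shift of a reaction energy is 3.2 kcal/mol in size, the median change of a difference 0.4 kcal/mol; eight in ten differences change by 0.7 kcal/mol or less; ranking is possible at B3LYP-D3(BJ)/def2-SVP for 101 pairs: at B3LYP-D3(BJ)/def2-TZVP the ranking comes out the same in 77, opposite in none, too close to call in 24; the pairs counted for the class include this pair.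

Looking ahead to the next pair of this class, take the difference at B3LYP-D3(BJ)/def2-TZVP to be its value at B3LYP-D3(BJ)/def2-SVP: within 0.7 kcal/mol of that value eight times out of ten; the ranking is kept in 77 of 101 ranked pairs; for a single reaction energy the median shift is 3.2 kcal/mol: at least twice a difference's 0.4 kcal/mol; the accuracy of either level is not what these counts test.

For this pair the rule is off by 0.3 kcal/mol, a miss within the 0.7 kcal/mol that covers eight pairs in ten; at B3LYP-D3(BJ)/def2-SVP as at B3LYP-D3(BJ)/def2-TZVP, the lower reaction energy belongs to the 4-acetylphenyl member.

How often such an estimate holds was counted on some computed cases of the class; for further cases it may hold less often.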